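A: Start from the drawing, `C/[C:9](=[N:3]/[NH:7]O)[CH2:1]C`. C9 is the imine carbon. It carries a methyl group and the ethyl group, whose methylene is C1. C9 is double-bonded to N3, N3 is joined to N7, and N7 bears a hydroxyl group and the hydrogen H7.

B: And the products?

A: Ethane, `C[CH3:1]`, and `C[C-:9]=[N+:3]=[N:7]O`, drawn with a negative formal charge on C9 and a positive one on N3. Read atom by atom, C1-C9 breaks, N7-H7 breaks and C1-H7 forms. The ethyl group departs with the hydrogen that sat on N7.

B: Count the ring for me.

A: C1, C9, N3, N7 and H7, five atoms in the transition state.

B: What would one say from the structures alone?

A: The forecaster reasoned that a carbon-carbon single bond to a plain ethyl group would be costly to break. It thought the five-membered ring would add to the cost, and it expected charged products to lie above the reactant. The forecaster concluded that the barrier should be high. The forecaster inferred that the transition state should be late, with products lying above the reactant as its ground.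

B: And inside the hydrogen transfer?

A: The forecaster argued that N7-H7 should lengthen before C1-H7 develops, since C1 would become receptive only as its bond to C9 weakens. It expected a single stage, with no intermediate.

B: Then let us walk the path. Conventions before any figure, please.

A: For the energies, barriers are counted from the minimum at the reactant end of the path; unless something else is named they are given in electronic energy, in the gas phase, at B3LYP-D3(BJ)/def2-SVP. For the bonds, by bond order is meant the Wiberg bond order in the IAO basis, by charge the IAO charge.

B: Pick a place on the reactant side and look at the three changing bonds.

A: The thing to check there is where H7 sits between N7 and C1, and how long the bond from C9 to the ethyl group is: 24% into the stretch of the path in which the bonds change, the electronic energy at B3LYP-D3(BJ)/def2-SVP in the gas phase stands at 55.7 kcal/mol above the minimum at the reactant end of the path; C1-H7 is 1.87 Å long (bond order 0.06), C1-C9 is 2.06 Å long (0.79), N7-H7 is 1.02 Å long (0.84).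

B: How high is the top?

A: The calculation gives a barrier in electronic energy above the minimum at the reactant end of the path at B3LYP-D3(BJ)/def2-SVP in the gas phase that comes to 79.1 kcal/mol. On the same geometries it also gives a barrier in electronic energy above the minimum at the reactant end of the path at ωB97M-V/def2-TZVP//B3LYP-D3(BJ)/def2-SVP in the gas phase that comes to 85.7 kcal/mol.

B: Against the estimate made from the structures?

A: On the height: the blind forecast of 50.0 kcal/mol for the barrier in electronic energy above the minimum at the reactant end of the path at B3LYP-D3(BJ)/def2-SVP in the gas phase was 29.1 kcal/mol too low.

B: Where on the path does that top lie?

A: By the calculation, the transition state comes at 53% of the stretch of the path in which the bonds change. On its position: the blind forecast that the transition state would be late does not hold: judged by how far the bond changes have come, the transition state is central.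

B: The hydrogen has two bonds to trade. What of their sequence?

A: By the calculation, at the transition state, N7-H7 and C1-H7 are about equally far along. On the sequence: the blind forecast that N7-H7 would change before C1-H7 along the path stays open: the calculation does not settle it.

B: Any pause on the way?

A: On the shape of the path: the forecast that the path would run in one stage holds: along the path the bonds change in one stage.

B: Finish at the product end. I want to see H7 on carbon and the two fragments apart.

A: Look at the same three distances once more: 98% into the stretch of the path in which the bonds change, the electronic energy at B3LYP-D3(BJ)/def2-SVP in the gas phase stands at 62.3 kcal/mol above the minimum at the reactant end of the path; C1-H7 is 1.09 Å long (bond order 0.90), C1-C9 is 2.66 Å long (0.04), N7-H7 is 1.85 Å long (0.06).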